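Here is today's case; look at it with me: `O=[C:8]1[CH2:7][CH:9]=[C:4](Cl)[C@H:6](c2ccccc2)[O:5]1>>O=[C:8]=[O:5].Cl/[C:4]([CH:9]=[CH2:7])=[CH:6]\c1ccccc1`. The forecaster thought that the ring would come apart in one move and that six electrons would shift around it. As drawn, from left to right, this step is a retro-hetero-Diels-Alder loss of carbon dioxide from a 3,6-dihydro-2-pyranone to a diene.

Now read the ring atom by atom, as you would at the board. O5 is bonded to C8 and to C6. C8 carries the carbonyl oxygen and is joined to the methylene carbon C7. C7 is joined to C9, and C9 is double-bonded to C4, which bears the chlorine. C4 is joined to C6, which bears the phenyl group and links back to O5. That makes six ring atoms. Two bonds break, C7-C8 and C6-O5. C7-C9 rises to a double bond, C4-C6 rises to a double bond, O5-C8 rises to a double bond, and C9-C4 drops to a single bond.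

Which of the two breaking bonds should stretch the more? The forecaster reasoned that C6-O5 was a benzylic carbon-oxygen bond. It reasoned that positive and radical character at C6 would spread into the phenyl ring as the bond stretched. It reasoned that the adjacent carbonyl would support the oxygen side. This bond should then stand a long way out at the transition state. And C7-C8? The forecaster judged it an ordinary carbon-carbon bond next to a carbonyl. It assumed that C7 would have no comparable support, so that this bond should trail and stretch only in part. What should the transition state look like? The forecaster concluded that both bonds would be stretched a good deal and still unbroken, and that the transition state would be central. And the height of the climb? The forecaster reasoned that losing carbon dioxide from such a ring would need strong heating. It reasoned that the phenyl group and the new conjugation should ease the barrier somewhat below that of an unsubstituted ring.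

Now to the calculation. The path has a single stage, and the saddle point carries a single imaginary frequency of 430i cm-1. Look at the carbon-carbon bond. The path opens with C7-C8 measuring 1.52 Å at the reactant end of the path, and next comes C7-C8 measuring 1.72 Å at the transition state. The forecast of 1.95 Å for C7-C8 was 0.23 Å too long. Turn to the carbon-oxygen bond. The path opens with C6-O5 measuring 1.43 Å at the reactant end of the path, and next comes C6-O5 measuring 2.22 Å at the transition state. On this one, the forecast of 2.30 Å for C6-O5 was 0.08 Å too long, which counts as a hit.

What does the motion across the saddle point look like? C7-C8 makes up 60% of the stretching of the two breaking bonds in the imaginary mode, and C6-O5 makes up 40% of the stretching of the two breaking bonds in the imaginary mode.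

How far has each bond come? Charges are IAO charges and bond orders are Wiberg bond orders in the IAO basis, at B3LYP-D3(BJ)/def2-SVP. At the saddle point you read a C7-C8 bond order of 0.67 at the transition state and a C6-O5 bond order of 0.25. Around the ring you find a C7-C9 bond order of 1.24, a C4-C6 bond order of 1.33 and an O5-C8 bond order of 1.48. Beside them stands a C9-C4 bond order of 1.48. C7-C8 has covered 31% of the way to its product bond order, and C6-O5 has covered 72% of the way to its product bond order. On average the two breaking bonds stand at 52% of their change in bond order. The blind forecast that the transition state would be central holds: the transition state is central.

Two atoms of the departing unit, O5 and C8, deserve a look. For O5 you begin with O5 with a charge of -0.33 e at the reactant end of the path and come to O5 with a charge of -0.46 e at the transition state. For C8 you begin with C8 with a charge of 0.51 e at the reactant end of the path and come to C8 with a charge of 0.53 e at the transition state.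

Now the energies. What follows is electronic energy at ωB97M-V/def2-TZVP on geometries from B3LYP-D3(BJ)/def2-SVP in the gas phase wherever nothing else is named, with each barrier counted from the minimum at the reactant end of the path. What separates the two ends of the path? The step carries a -1.1 kcal/mol reaction energy in electronic energy between the minima at the two ends of the path at ωB97M-V/def2-TZVP//B3LYP-D3(BJ)/def2-SVP in the gas phase. What does a surrounding continuum do to the climb? Going from the gas phase to the SMD (solvation model based on density) continuum model of acetonitrile at B3LYP-D3(BJ)/def2-SVP, in electronic energy, lowers the barrier, counted from the reactant at its lowest located minimum, by 4.1 kcal/mol. For the other solvent, going from the gas phase to the SMD (solvation model based on density) continuum model of toluene at B3LYP-D3(BJ)/def2-SVP, in electronic energy, lowers the barrier, counted from the reactant at its lowest located minimum, by 1.7 kcal/mol. Now the height of the climb itself, level after level. The barrier in electronic energy above the minimum at the reactant end of the path in the gas phase, always with the saddle point and the minima on both sides as optimised at B3LYP-D3(BJ)/def2-SVP, comes to 34.4 kcal/mol at B3LYP-D3(BJ)/def2-SVP, 33.3 kcal/mol at B3LYP/6-31G(d), 45.3 kcal/mol at M06-2X/6-31G(d), 43.6 kcal/mol at ωB97X-D/def2-SVP and 42.1 kcal/mol at ωB97M-V/def2-TZVP. The blind forecast of 34.0 kcal/mol for the barrier in electronic energy above the minimum at the reactant end of the path at ωB97M-V/def2-TZVP//B3LYP-D3(BJ)/def2-SVP in the gas phase was 8.1 kcal/mol too low.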